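The anion `[O:3]=[C:5]([CH2:6]Oc1ccccc1)[N-:8][Br:4]` carries two substituents on its negatively charged nitrogen N8: a bromine, Br4, and the carbonyl carbon C5. C5 also holds the oxygen O3 and the methylene carbon C6, and C6 is bonded to the oxygen of a phenoxy group. The whole step is drawn as `c1ccc(O[CH2:6][C:5](=[O:3])[N-:8][Br:4])cc1>>c1ccc(O[CH2:6][N:8]=[C:5]=[O:3])cc1.[Br-:4]`.

The step drawn here, read from left to right, is a Hofmann rearrangement of an N-haloamide anion to an isocyanate and a halide ion.

Reading the two sides against each other, C6-C5 breaks, C6-N8 forms and N8-Br4 breaks, while C5-N8 rises to a double bond. Bromine departs as an anion, and the phenoxy group stays on C6. How high is the saddle point on the way between these two ends? And how many different numbers can be quoted as the barrier of this one saddle point, each with its own kind of energy and its own starting point?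

Any answer needs a convention. The level is ωB97M-V/def2-TZVP//B3LYP-D3(BJ)/ma-def2-SVP (with p functions on hydrogen) in a conductor-like polarizable continuum model of water and the energies are given in electronic energy, unless something else is named; a barrier is counted from the reactant at its lowest located minimum; the geometries were optimised in that medium too. On this convention the anion faces a 21.2 kcal/mol barrier in electronic energy above the reactant at its lowest located minimum at ωB97M-V/def2-TZVP//B3LYP-D3(BJ)/ma-def2-SVP (with p functions on hydrogen) in a conductor-like polarizable continuum model of water.

What happens once the vibrations enter the count? Zero-point energy comes first: going from electronic energy to electronic energy with zero-point energy at B3LYP-D3(BJ)/ma-def2-SVP (with p functions on hydrogen) in a conductor-like polarizable continuum model of water lowers the barrier, counted from the reactant at its lowest located minimum, by 1.7 kcal/mol, which leaves a 19.5 kcal/mol barrier in electronic energy with zero-point energy above the reactant at its lowest located minimum at ωB97M-V/def2-TZVP//B3LYP-D3(BJ)/ma-def2-SVP (with p functions on hydrogen) in a conductor-like polarizable continuum model of water. For the enthalpy, the step carries a 19.8 kcal/mol barrier in enthalpy above the reactant at its lowest located minimum at ωB97M-V/def2-TZVP//B3LYP-D3(BJ)/ma-def2-SVP (with p functions on hydrogen) in a conductor-like polarizable continuum model of water. Turning to free energy, going from electronic energy to free energy (harmonic, 1 atm) at B3LYP-D3(BJ)/ma-def2-SVP (with p functions on hydrogen) in a conductor-like polarizable continuum model of water lowers the barrier, counted from the reactant at its lowest located minimum, by 2.6 kcal/mol, and the step then has an 18.6 kcal/mol barrier in free energy (harmonic, 1 atm) above the reactant at its lowest located minimum at ωB97M-V/def2-TZVP//B3LYP-D3(BJ)/ma-def2-SVP (with p functions on hydrogen) in a conductor-like polarizable continuum model of water.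

The treatment of low modes after Grimme gives each vibration an entropy between that of a harmonic oscillator and that of a free rotor, closer to the rotor the softer the vibration, while zero-point energy and enthalpy stay harmonic. With this treatment the step has an 18.8 kcal/mol barrier in free energy (low modes after Grimme, 1 atm) above the reactant at its lowest located minimum at ωB97M-V/def2-TZVP//B3LYP-D3(BJ)/ma-def2-SVP (with p functions on hydrogen) in a conductor-like polarizable continuum model of water, and going from electronic energy to free energy (low modes after Grimme, 1 atm) at B3LYP-D3(BJ)/ma-def2-SVP (with p functions on hydrogen) in a conductor-like polarizable continuum model of water lowers the barrier, counted from the reactant at its lowest located minimum, by 2.4 kcal/mol.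

A change of standard state completes the series. The harmonic treatment then gives an 18.6 kcal/mol barrier in free energy (harmonic, 1 M) above the reactant at its lowest located minimum at ωB97M-V/def2-TZVP//B3LYP-D3(BJ)/ma-def2-SVP (with p functions on hydrogen) in a conductor-like polarizable continuum model of water, and the treatment of low modes gives an 18.8 kcal/mol barrier in free energy (low modes after Grimme, 1 M) above the reactant at its lowest located minimum at ωB97M-V/def2-TZVP//B3LYP-D3(BJ)/ma-def2-SVP (with p functions on hydrogen) in a conductor-like polarizable continuum model of water.

From where is all this counted? Every barrier so far starts from the zero named in the convention above. The minimum at the reactant end of the path is a starting point of its own, and from it the calculation finds a 21.2 kcal/mol barrier in electronic energy above the minimum at the reactant end of the path at ωB97M-V/def2-TZVP//B3LYP-D3(BJ)/ma-def2-SVP (with p functions on hydrogen) in a conductor-like polarizable continuum model of water.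

Where does the step lead? It ends in the isocyanate and the halide ion. The step closes with a reaction energy of -43.6 kcal/mol in electronic energy between the minima at the two ends of the path at B3LYP-D3(BJ)/ma-def2-SVP (with p functions on hydrogen) in a conductor-like polarizable continuum model of water. The calculation also arrives at a reaction energy of -41.8 kcal/mol in electronic energy between the minima at the two ends of the path at ωB97M-V/def2-TZVP//B3LYP-D3(BJ)/ma-def2-SVP (with p functions on hydrogen) in a conductor-like polarizable continuum model of water.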